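At the reactant end of the path lie two separate molecules, `CC(=O)C#[N+][O-]` and `CC/C=N/C`, and the step as drawn, with its reacting atoms labelled, is `CC(=O)[C:8]#[N+:9][O-:6].CC/[CH:5]=[N:3]/C>>CC[C@H:5]1[O:6][N:9]=[C:8](C(C)=O)[N:3]1C`. As drawn, from left to right, this step is a 1,3-dipolar cycloaddition of a nitrile oxide to an imine. The charges are IAO charges and the bond orders are of Wiberg's kind, in the IAO basis.

In the nitrile oxide, C8 carries an acetyl group and is triply bonded to N9; N9 bears the formal positive charge and is bonded to O6, which bears the formal negative charge. In the imine, C5 carries an ethyl group and one hydrogen and is doubly bonded to N3, and N3 carries a methyl group. The two molecules share no bond at this end of the path. Two bonds form in this step: C8-N3 joins the carbon end of the nitrile oxide to the imine nitrogen, and O6-C5 joins its oxygen end to the imine carbon. The product therefore holds a five-membered ring made of C5, O6, N9, C8 and N3, with the acetyl group on C8, the ethyl group on C5 and the methyl group on N3. In that ring N9 stands between O6 and C8, and N3 stands between C8 and C5. In the same step, C8-N9 drops to a double bond and N3-C5 drops to a single bond. The ring as drawn carries no formal charges.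

What follows is electronic energy at B3LYP-D3(BJ)/def2-SVP in the gas phase, with each barrier counted from the complex of the two partners, wherever nothing else is named. The distances to watch are C8-N3 and O6-C5: once 1% of the stretch of the path in which the bonds change lies behind, the electronic energy at B3LYP-D3(BJ)/def2-SVP in the gas phase has come to 7.9 kcal/mol above the complex of the two partners; C8-N3 measures 2.39 Å (bond order 0.08), O6-C5 measures 2.77 Å (0.04). Where does the transition state lie on this stretch? 23% of the stretch of the path in which the bonds change lies before the transition state. The saddle point has a 12.8 kcal/mol barrier above the complex of the two partners, in electronic energy at B3LYP-D3(BJ)/def2-SVP in the gas phase. For the same geometry the calculation also gives a 15.5 kcal/mol barrier above the complex of the two partners, in electronic energy at ωB97M-V/def2-TZVP//B3LYP-D3(BJ)/def2-SVP in the gas phase. How far have the two forming bonds come at the transition state? The two forming bonds have made 22% of their change in bond order at the transition state, on average: by that measure (under 40% early, over 60% late) it is early; where it lies on the way, in per cent of the stretch, is another measure. Which of them has come further there? C8-N3 is further along than O6-C5 at the transition state.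

The next point to read lies past the saddle point, again at C8-N3 and O6-C5: once 26% of the stretch of the path in which the bonds change lies behind, the electronic energy at B3LYP-D3(BJ)/def2-SVP in the gas phase has come to 12.7 kcal/mol above the complex of the two partners; C8-N3 measures 1.96 Å (bond order 0.40), O6-C5 measures 2.55 Å (0.14). At 26% of that stretch the path is not yet at its end: the energy there lies 40.9 kcal/mol above the minimum at the product end of the path. The step has a reaction energy that comes to -28.2 kcal/mol between the minima at the two ends of the path, in electronic energy at B3LYP-D3(BJ)/def2-SVP in the gas phase.

Do C8-N3 and O6-C5 change together or one after the other? Along the path C8-N3 changes before O6-C5. C8-N3 is half changed at 32% of the stretch of the path in which the bonds change, and O6-C5 is half changed at 72% of that stretch. The path runs in two stages through a single transition state, with no minimum between them.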